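The starting material `ON=C1CNC1` is a four-membered ring holding one nitrogen, with an oxime carbon across from that nitrogen. With labels it reads `ON=C1C[NH:5][CH2:7]1`. The ring nitrogen N5 carries one hydrogen of its own and is bonded directly to the ring carbon C7, which bears H7. The product `ON=C1C[NH2+:5][CH-:7]1` has the same skeleton. What differs is where H7 is attached and where the formal charges stand: N5 now holds two hydrogens and a positive charge, C7 has one hydrogen fewer and a negative charge.

So the bookkeeping is short. C7-H7 breaks, and N5-H7 forms. The two heavy atoms are neighbours, so H7 passes from one atom to the atom next door, and the reacting atoms N5, C7 and H7 form a ring of three atoms at the transition state. Nothing else in the drawing changes its connections.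

How high is the barrier for such a hop, and can a number be had before the case itself is treated? One way is to look at relatives.

The members of the class share this much: N5-H7 forms, and C7-H7 breaks, from one reactant molecule, in the data set of Grambow, Pattanaik and Green, computed anew at B3LYP-D3(BJ)/def2-SVP. Nothing else is shared by rule. The numbers of the class are counted over 52 of the reactions of this class from the data set of Grambow, Pattanaik and Green that we have computed anew, drawn by lot, each with a path of our own that joins its two ends.

Before any energy, the convention: barriers are counted from the minimum at the reactant end of the path; unless something else is named they are given in electronic energy, in the gas phase, at ωB97M-V/def2-TZVP//B3LYP-D3(BJ)/def2-SVP.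

How good is such a card at telling a barrier? Tested on its own set, it shows a mean absolute error of 7.1 kcal/mol for the card's own estimate of the barrier in electronic energy (the median of the other members), each member left out in turn. As a count of close hits, for 25% of the members the left-out estimate lies within two kcal/mol of the calculated barrier.

Now the anchor itself. The set has a median barrier of the class of 75.6 kcal/mol in electronic energy above the minimum at the reactant end of the path. Toward its easy end stands a 10th-percentile barrier of the class of 66.1 kcal/mol. The hydrogen shift also costs energy overall, with a median reaction energy of the class of 49.7 kcal/mol in electronic energy.

What does that give for the oxime-bearing ring at hand? Here the class card's estimate of 75.7 kcal/mol for the barrier in electronic energy above the minimum at the reactant end of the path at ωB97M-V/def2-TZVP//B3LYP-D3(BJ)/def2-SVP in the gas phase, made without this reaction, came out 6.1 kcal/mol too high.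

The treatment of this molecule itself finds a barrier of 69.6 kcal/mol in electronic energy above the minimum at the reactant end of the path at ωB97M-V/def2-TZVP//B3LYP-D3(BJ)/def2-SVP in the gas phase. The charge-separated product lies at a reaction energy of 41.3 kcal/mol in electronic energy between the minima at the two ends of the path at ωB97M-V/def2-TZVP//B3LYP-D3(BJ)/def2-SVP in the gas phase. Where along the path does the top stand? In the calculation, the saddle point is late.

That leaves the geometry of the three-atom ring. How long are the two bonds to H7 at the top? Among the relatives there is a 90th-percentile N5-H7 length of 1.27 Å at the transition states of the class, and for the other bond a 10th-percentile C7-H7 length of 1.35 Å. For the bond to nitrogen, the class card's estimate of 1.19 Å for N5-H7 at the transition state, made without this reaction, came out 0.04 Å too long. For the bond to carbon, the class card's estimate of 1.39 Å for C7-H7 at the transition state, made without this reaction, came out exactly right. The optimised saddle point of this reaction has lengths of 1.15 Å for N5-H7 and 1.39 Å for C7-H7 at the transition state.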